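A: Here is the step as drawn: `C[C:9]#[N+:2][CH-:5]/[C:6](C)=[N:7]/c1ccc(F)cc1>>C[c:9]1[n:2][cH:5][c:6](C)[n:7]1-c1ccc(F)cc1`. C9 carries a methyl group and C6 carries a second one. C5 carries a single hydrogen, and N7 carries the fluorophenyl ring. N2 bears the formal plus charge and C5 the formal minus charge.

B: What do you call it?

A: As drawn, from left to right, this step is a ring closure of a C-imidoyl nitrile ylide to an imidazole.

B: Then what has to change?

A: C9-N7 forms, and nothing breaks. The product has a five-membered ring. C6-N7 drops to a single bond, C5-C6 rises to a double bond, and C9-N2 goes from triple to double in the drawing.

B: Which atoms lie between the two ends of the new bond?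

A: N2, C5 and C6 link C9 to N7 in the open chain.

B: Three questions, then. How close have C9 and N7 come at the saddle point? Has the rest of the chain moved with them? Does N7 pass charge to C9 on the way there?

A: The bond orders are of Wiberg's kind, in the IAO basis and the charges are IAO charges, at B3LYP-D3(BJ)/def2-SVP. The optimised structure has C9-N7 measuring 2.63 Å at the transition state, and the closed ring has C9-N7 measuring 1.39 Å at the product end of the path. The new contact carries a bond order of 0.16 for C9-N7 at the transition state. C9-N7 stands at 7% of its change in bond order.

B: And the other bonds of the chain?

A: The calculation has a bond order of 1.19 for C5-C6, a bond order of 2.13 for C9-N2 and a bond order of 1.64 for C6-N7.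

B: Now the charge on the two atoms that are joining.

A: N7 shows -0.32 e on N7 at the reactant end of the path and -0.33 e on N7 at the transition state. Its partner C9 shows 0.06 e on C9 at the reactant end of the path and 0.11 e on C9 at the transition state.

B: Where on the path does that put the saddle point?

A: This is an early transition state.

B: How high is it, and where does the step end?

A: Energies are given in electronic energy with zero-point energy at ωB97X-D/def2-TZVP//B3LYP-D3(BJ)/def2-SVP in the gas phase, unless something else is named, and a barrier is counted from the minimum at the reactant end of the path. The climb comes out as a barrier of 1.7 kcal/mol in electronic energy with zero-point energy above the minimum at the reactant end of the path at ωB97X-D/def2-TZVP//B3LYP-D3(BJ)/def2-SVP in the gas phase. The step closes with a -60.2 kcal/mol reaction energy in electronic energy with zero-point energy between the minima at the two ends of the path at ωB97X-D/def2-TZVP//B3LYP-D3(BJ)/def2-SVP in the gas phase.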